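Look at the drawn reactant with me, `C[Si](C)(C)C[C:9]([O:6][CH2:8][CH:3]=[CH2:7])=[CH2:4]`. O6 is an ether oxygen between two carbon fragments. On one side it is bonded to C9, which carries a double bond to the methylene end C4 and also a methylene group bearing a trimethylsilyl group. On the other side O6 is bonded to C8, a methylene that leads on to C3 and its double bond to the terminal carbon C7. Now look at the product, `C[Si](C)(C)C[C:9](=[O:6])[CH2:4][CH2:7][CH:3]=[CH2:8]`. What has to happen? C4-C7 forms. O6-C8 breaks. C9-O6 rises to a double bond, and so does C8-C3. C4-C9 drops to a single bond, and so does C3-C7. The reacting atoms form a ring of six atoms at the transition state, and the shape followed here is the boat.

What would one expect from the structures alone? The forecaster reasoned that a cyclic shift of bonds around six atoms should pass through a single transition state. For the height, the forecaster argued that the boat arrangement should cost something extra over a chair. It reasoned that C9 would take on partial positive character, and that the silicon-bearing methylene on C9 should give some of that cost back. The forecaster pictured the allyl fragment loosening from oxygen while the new carbon-carbon bond was still weak, so the cleavage was expected to come before the bond formation. It thought the transition state should lie midway, since the step was expected to release only a mild amount of energy.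

Now you follow the path from the reactant end. A word on conventions as we start: the level is B3LYP-D3(BJ)/def2-SVP in the gas phase and the energies are given in electronic energy, unless something else is named; a barrier is counted from the minimum at the reactant end of the path. Also, charges are IAO charges and bond orders are Wiberg bond orders in the IAO basis.

Where do the atoms stand partway up the climb? Watch the ether bond and the gap between the two methylene ends: at 25% of the stretch of the path in which the bonds change the electronic energy at B3LYP-D3(BJ)/def2-SVP in the gas phase is 26.3 kcal/mol above the minimum at the reactant end of the path, with C4-C7 at 2.56 Å (bond order 0.14), O6-C8 at 1.77 Å (0.63).

How high is the top? The calculation finds a barrier in electronic energy above the minimum at the reactant end of the path at B3LYP-D3(BJ)/def2-SVP in the gas phase that comes to 29.0 kcal/mol. Single points on the same geometries yield a barrier in electronic energy above the minimum at the reactant end of the path at ωB97M-V/def2-TZVP//B3LYP-D3(BJ)/def2-SVP in the gas phase that comes to 34.6 kcal/mol. On the height, the blind forecast of 30.0 kcal/mol for the barrier in electronic energy above the minimum at the reactant end of the path at B3LYP-D3(BJ)/def2-SVP in the gas phase came out 1.0 kcal/mol too high, which counts as a hit.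

And where on the path does that top lie? The transition state lies at 40% of the stretch of the path in which the bonds change. As for its character, the blind forecast that the transition state would be central holds: judged by how far the bond changes have come, the transition state is central.

Which of the two bonds has come further there? O6-C8 is further along than C4-C7 at the transition state. You can pin each bond down by its own midpoint: O6-C8 reaches half of its change at 36% of the stretch of the path in which the bonds change, and C4-C7 reaches half of its change at 55% of that stretch. Turning to the sequence: the blind forecast that O6-C8 would change before C4-C7 along the path holds: along the path O6-C8 changes before C4-C7.

Does the path pause anywhere between these events? The forecast that the path would run in one stage holds: along the path the bonds change in one stage.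

Finally, go to the product end and look at the new carbon-carbon bond and at the distance between oxygen and its former partner: at 99% of the stretch of the path in which the bonds change the electronic energy at B3LYP-D3(BJ)/def2-SVP in the gas phase is 3.9 kcal/mol below the minimum at the reactant end of the path, with C4-C7 at 1.66 Å (bond order 0.92), O6-C8 at 2.45 Å (0.03).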